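In `C[c:6]1[n:4][n:1][cH:2][n:11][n:9]1.CCC[CH:10]=[CH2:5]>>CCC[C@@H:10]1[C@:6]2(C)[N:4]=[N:1][C@@H:2]([N:11]=[N:9]2)[CH2:5]1`, the bonds that have to be made are C6-C10 and C2-C5, both between carbon atoms, and no bond is broken outright; every other change is a bond that stays in place and changes its order.

The step drawn here, read from left to right, is a Diels-Alder reaction of an azine with an alkene.

Take the partners one at a time. The azine `C[c:6]1[n:4][n:1][cH:2][n:11][n:9]1` is a six-membered ring of four nitrogens and two carbons, and the two carbons stand opposite each other. Going round, the ring runs C6, N4, N1, C2, N11, N9 and back to C6. C6 carries a methyl group and has N4 and N9 as its ring neighbours. C2 carries a hydrogen and has N1 and N11 as its ring neighbours. The alkene `[CH2:5]=[CH:10]CCC` is a chain of five carbons with its double bond at the end. C5 is the methylene end, with two hydrogens and no other group. C10 carries one hydrogen and a propyl chain.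

The drawn product fixes the pairing. C6 joins C10, so the ring carbon with the methyl group meets the alkene carbon with the propyl chain, and these two substituted carbons end up as neighbours. C2 joins C5, so the ring carbon with the hydrogen meets the methylene end.

Now the bonds that stay. On the alkene side, C10-C5 drops to a single bond. On the azine side, C6-N4 and C6-N9 each drop to a single bond, and so do N1-C2 and N11-C2. Between the nitrogens, N4-N1 rises to a double bond, and N9-N11 rises to a double bond.

The product is a bicycle. C6 and C2 are its bridgeheads, and three bridges of two atoms each join them: N4 with N1, N9 with N11, and C10 with C5. C6 keeps its methyl group and now has four neighbours other than hydrogen, while C2 keeps its hydrogen. All the atoms of both partners stay in the product, and nothing leaves in this step.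

At B3LYP-D3(BJ)/def2-SVP in the gas phase: electronic energies, counted from the complex of the two partners; a bond's progress is the share made of its change in Wiberg bond order between the path's two ends.

The barrier comes to 15.5 kcal/mol, the reaction energy to -16.7 kcal/mol.

The saddle point in numbers: C6-C10 2.24 Å (bond order 0.32) and C2-C5 2.07 Å (bond order 0.41).

The 210 steps of its class, computed alike, have a median of 42% for how far the two forming bonds have come at the saddle point, and eight of ten lie between 39% and 44%; here it is 39% on the mean: this step lies at the lower edge of that span, within a point of its end.

These steps split at their median reaction energy, -7.0 kcal/mol: the more downhill half has its saddle points at a median of 41%, the other half at 43%: in this class the bonds have come less far at the saddle points of the more downhill steps; this step is of the more downhill half.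

Its class beside two others computed alike, in the order of their median reaction energies; each gives that median and the median of how far the bonds have come at the saddle points: 166 steps of the kind a 1,3-dipolar cycloaddition of a nitrile ylide to an alkene: -61.9 kcal/mol, 23%; 43 steps of the kind a retro-Diels-Alder loss of an alkene from a bicyclooctadiene to an arene: -10.3 kcal/mol, 50%; this step's own class, 210 steps: -7.0 kcal/mol, 42%.

A next step of this step's class has 3 points to allow for around the class's median: eight of ten or more of its steps keep within that; less far the more downhill that next step is. At the more reliable ωB97M-V/def2-TZVP the median reaction energy for this step's class would be about -13 kcal/mol in place of -7.0 kcal/mol. At ωB97M-V/def2-TZVP the median reaction energy for the 1,3-dipolar cycloaddition of a nitrile ylide to an alkene would be about -70 kcal/mol in place of -61.9 kcal/mol. At ωB97M-V/def2-TZVP the median reaction energy for the retro-Diels-Alder loss of an alkene from a bicyclooctadiene to an arene would be about -5 kcal/mol in place of -10.3 kcal/mol.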